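The forecaster could see the two drawn structures, the list of bonds that change, and the method to be used. It could see no energy, no length and no geometry of the saddle point.

The reactant is `O=CNC1CC1`, a cyclopropane that carries a formamide group through its nitrogen. With labels it reads `C1C(N[CH:9]=[O:6])[CH2:4]1`. C4 is a ring carbon next to the carbon that bears the nitrogen, and H4 sits on C4. C9 is the formyl carbon and O6 its oxygen. The product is `O[C@@H]1N[C@@H]2C[C@H]12`, with labels `C1[C@H]2N[C@@H:9]([OH:6])[C@@H:4]12`. Setting the two drawings side by side, C4-H4 breaks, O6-H4 forms, and C9-C4 forms. The double bond O6-C9 drops to a single bond. The new carbon-carbon bond closes a four-membered ring that holds the nitrogen and shares an edge with the cyclopropane. The four reacting atoms, C4, H4, O6 and C9, themselves make a ring of four at the transition state.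

The forecaster reasoned that the bicyclic product would lie well above the reactant in energy. It reasoned that the hydrogen would have to shift within a small and tightly bent array of atoms. The forecaster thought that a cyclopropane bond to hydrogen should be a strong one to break. It argued that the formamide group would give up part of the stabilisation from the nitrogen lone pair when C9 becomes pyramidal. The forecaster judged that none of the neighbouring groups would offer real help. From all this it expected a large barrier. The forecaster inferred that the transition state should be late, since the step should cost energy. It therefore expected C4-H4 to be stretched well beyond its normal length, and it expected O6-H4 to be fairly short already.

The saddle point and the energies at B97-D3/def2-mSVP are those of the data set of Grambow, Pattanaik and Green: electronic energies in the gas phase, each side as the set optimised it. The set checked that the motion of the imaginary mode fits the bonds that change and reports no path followed down from the saddle point. Bond orders (Wiberg, IAO basis) and IAO charges are ours, at B3LYP-D3(BJ)/def2-SVP on the set's geometries, as is any energy named at that level.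

The geometry comes next. In the reactant the calculation gives C4-H4 measuring 1.09 Å in the reactant. At the saddle point it finds lengths of 1.85 Å for C9-C4 and 1.29 Å for O6-H4 and 1.46 Å for C4-H4 at the transition state. For the product it gives C9-C4 measuring 1.54 Å in the product and O6-H4 measuring 0.98 Å.

The bond orders describe the same picture in another currency. The saddle point has C9-C4 with a bond order of 0.50 at the transition state, O6-H4 with a bond order of 0.34 and C4-H4 with a bond order of 0.31. The carbonyl bond is found as O6-C9 with a bond order of 1.17. As shares of each bond's change: C9-C4 has made 51% of its change in bond order, and C4-H4 has made 67% of its change in bond order. For the bond to oxygen, O6-H4 has made 39% of its change in bond order. Over all three, on average the three forming and breaking bonds stand at 52% of their change in bond order. The calculation also gives a synchronicity of 0.86 at the transition state.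

The charges on the shifting hydrogen and on the oxygen that receives it are worth a look. The calculation puts H4 with a charge of 0.15 e in the reactant and O6 with a charge of -0.46 e. At the saddle point it puts H4 with a charge of 0.35 e at the transition state and O6 with a charge of -0.62 e.

Now the energies. The calculation gives a barrier of 100.3 kcal/mol above the reactant. For the step as a whole it gives a 41.6 kcal/mol reaction energy. For the way back it gives a 58.7 kcal/mol reverse barrier above the product.

That leaves the four items one by one. On the bond that breaks: the blind forecast of 1.40 Å for C4-H4 at the transition state came out 0.06 Å too short, which counts as a hit. On the bond from hydrogen to oxygen: the forecast of 1.22 Å for O6-H4 came out 0.07 Å too short, which counts as a hit. On the look of the saddle point: the blind forecast that the transition state would be late does not hold: the saddle point is central. On the height of the climb: the blind forecast of 62.0 kcal/mol for the barrier came out 38.3 kcal/mol too low. A second calculation, at the more reliable ωB97M-V/def2-TZVP//B3LYP-D3(BJ)/def2-SVP, gives this step a reaction energy of +31.1 kcal/mol.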